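`[CH:7]#[N+:1][CH2-:5].CC(C)C[CH:4]=[C:2](C)C`

Read as a route proposal, this scheme is short. Two bonds have to be made, C7-C2 and C5-C4, nothing drawn has to break outright, and C2-C4 drops to a single bond: `[CH:7]#[N+:1][CH2-:5].CC(C)C[CH:4]=[C:2](C)C>>CC(C)C[C@@H:4]1[CH2:5][N:1]=[CH:7][C:2]1(C)C`.

Take the partners one at a time. In `[CH:7]#[N+:1][CH2-:5]` there is a chain of three heavy atoms: C7 carries one hydrogen and a triple bond to N1, N1 bears the formal positive charge, and C5 is a methylene end with the formal negative charge. In the alkene `CC(C)C[CH:4]=[C:2](C)C`, C2 carries two methyl groups, while C4 carries one hydrogen and an isobutyl chain.

The product `CC(C)C[C@@H:4]1[CH2:5][N:1]=[CH:7][C:2]1(C)C` holds a five-membered ring. Going round it, the atoms are C7, C2, C4, C5 and N1. N1 is double-bonded to C7, C2 keeps both methyl groups and so becomes a quaternary ring carbon, and C4 keeps its chain and becomes a stereocentre.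

The step drawn here, read from left to right, is a 1,3-dipolar cycloaddition of a nitrile ylide to an alkene.

The bonds to watch are C7-C2 and C5-C4. What stays open is where the transition state lies, how high the barrier stands and how far the new bonds have come at that point. For the heights along the way, unless something else is named, an energy here is an electronic energy at B3LYP-D3(BJ)/def2-SVP in the gas phase and a barrier is counted from the complex of the two partners. For the bond figures, charges are IAO charges and bond orders are Wiberg bond orders in the IAO basis.

Where does the transition state lie? 31% of the stretch of the path in which the bonds change lies before the transition state. The two bonds to watch at this point are C7-C2 and C5-C4: at 31% of the stretch of the path in which the bonds change, the electronic energy at B3LYP-D3(BJ)/def2-SVP in the gas phase is 14.3 kcal/mol above the complex of the two partners, with C7-C2 at 2.38 Å (bond order 0.24), C5-C4 at 2.47 Å (0.25).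

How high is the barrier that a flask of these two partners has to cross? The calculation gives a barrier that comes to 14.3 kcal/mol above the complex of the two partners, in electronic energy at B3LYP-D3(BJ)/def2-SVP in the gas phase. Beside it stands a barrier that comes to 15.8 kcal/mol above the complex of the two partners, in electronic energy at ωB97M-V/def2-TZVP//B3LYP-D3(BJ)/def2-SVP in the gas phase.

How far have the two forming bonds come at that saddle point? At the transition state the two forming bonds stand, on average, at 25% of their change in bond order; under 40% counts as early and over 60% as late, so it is early; the per cent of the stretch measures something else, the place on the way.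

Now look again at C7-C2 and C5-C4, at the last point I want to read on this path: at 97% of the stretch of the path in which the bonds change, the electronic energy at B3LYP-D3(BJ)/def2-SVP in the gas phase is 46.2 kcal/mol below the complex of the two partners, with C7-C2 at 1.68 Å (bond order 0.91), C5-C4 at 1.77 Å (0.92).

The path goes on beyond the point at 97% of that stretch: the energy there is still 14.4 kcal/mol above the minimum at the product end of the path. The whole step has a reaction energy that comes to -60.6 kcal/mol between the minima at the two ends of the path, in electronic energy at B3LYP-D3(BJ)/def2-SVP in the gas phase. On the same geometries the more reliable ωB97M-V/def2-TZVP gives this step a reaction energy of -68.9 kcal/mol.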